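`Fc1ccccc1[C:7]#[N+:9][S-:1].C[C:3]#[C:4]CO>>C[c:3]1[c:7](-c2ccccc2F)[n:9][s:1][c:4]1CO`

`Fc1c(F)c(F)c([C:7]#[N+:9][S-:1])c(F)c1F.C[C:3]#[C:4]CO>>C[c:3]1[c:7](-c2c(F)c(F)c(F)c(F)c2F)[n:9][s:1][c:4]1CO`

As drawn, from left to right, either reaction is a 1,3-dipolar cycloaddition of a nitrile sulfide to an alkyne.

The one change sits on the aryl ring at C7: the 2-fluorophenyl member has a single fluorine on that ring, on a ring carbon next to the carbon bonded to C7, and the pentafluorophenyl member has fluorine on all five ring carbons other than the one bonded to C7. The varied group stands directly on C7, an atom where a new bond forms; the fluorines themselves are further off, on the ring.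

Everything else in the two drawings is identical. Each nitrile sulfide has C7 triple-bonded to N9, and N9, with the positive formal charge, is bonded to S1, which has the negative one. The partner is one alkyne for both members: C3 and C4 are joined by the triple bond, C3 bears a methyl group and C4 a hydroxymethyl group.

In both members two bonds form: C7-C3 and S1-C4. Nothing is drawn as breaking; C7-N9 and C3-C4, triple in the reactants, stand as ring bonds in the products.

Each product is an isothiazole, a five-membered ring with sulfur and nitrogen as neighbours, drawn with no formal charges. Walking round it gives S1, N9, C7, C3, C4. The aryl ring stays on C7, the methyl group on C3 and the hydroxymethyl group on C4.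

The energies at both levels rest on the geometries optimised at B3LYP-D3(BJ)/def2-SVP; gaps of 1.0 kcal/mol or less are left uncalled; the barriers are told in electronic energy, in the gas phase; both members' barriers are counted from the separated molecules.

At M06-2X/def2-TZVP the barrier is 14.1 kcal/mol for the 2-fluorophenyl member and 12.8 kcal/mol for the pentafluorophenyl member: the two lie 1.3 kcal/mol apart, and the pentafluorophenyl member has the lower barrier.

At ωB97M-V/def2-TZVP, the 2-fluorophenyl member has a barrier of 11.9 kcal/mol and the pentafluorophenyl member one of 10.6 kcal/mol, a gap of 1.3 kcal/mol with the pentafluorophenyl member as the lower.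

Between M06-2X/def2-TZVP and ωB97M-V/def2-TZVP the two barriers move by -2.2 kcal/mol (the 2-fluorophenyl member) and -2.2 kcal/mol (the pentafluorophenyl member): taken as the pentafluorophenyl member's barrier less the 2-fluorophenyl member's, the gap is -1.3 kcal/mol before the change and after, no move to the tenth.

Taking the counted pairs of the class together, 363 pairs of 281 reactions, 1.9 kcal/mol is the median size of a barrier's move and 0.1 kcal/mol that of a gap's; eight of ten gaps move by 0.4 kcal/mol or less; 131 of the pairs have a gap that is called at M06-2X/def2-TZVP: at ωB97M-V/def2-TZVP the order is kept in 108 of these, turned round in none and too close to call in 23; this pair is one of those counted.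

As for a further pair of this class, the gap at M06-2X/def2-TZVP carries over to ωB97M-V/def2-TZVP as it is, within 0.4 kcal/mol in eight cases of ten; the barriers themselves move at least twice as far: 1.9 kcal/mol in the median against 0.1 kcal/mol; these numbers leave aside how near either level comes to the truth.

Worked on this pair: a move of 0.0 kcal/mol, within the 0.4 kcal/mol that eight of ten keep; the order of the two holds, with the pentafluorophenyl member the lower at M06-2X/def2-TZVP as at ωB97M-V/def2-TZVP.

How often such an estimate holds was counted on some computed cases of the class; for further cases it may hold less often.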